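In `O=C(C(F)(F)F)[C:5]1=[CH:3][CH2:8][O:4][C:9](=O)[CH2:1]1>>O=[C:9]=[O:4].O=C(C(F)(F)F)[C:5](=[CH2:1])[CH:3]=[CH2:8]`, which bonds have to change, and what does the calculation find for this step and for its class?

The bonds to be broken are C1-C9 and C8-O4, and no new bond joins two atoms that were apart in the reactant. As drawn, from left to right, this step is a retro-hetero-Diels-Alder loss of carbon dioxide from a 3,6-dihydro-2-pyranone to a diene. The reactant `O=[C:9]1[CH2:1][C:5](C(=O)C(F)(F)F)=[CH:3][CH2:8][O:4]1` is a six-membered ring that runs C9, O4, C8, C3, C5, C1 and back to C9. C9 is a carbonyl carbon with a second oxygen outside the ring, and O4 is the ring oxygen of the ester. C1 and C8 are methylene carbons, C3 bears one hydrogen, and C5 bears the trifluoroacetyl group. One product is carbon dioxide, `O=[C:9]=[O:4]`, in which C9 holds O4 and the carbonyl oxygen of the ester. O4-C9 rises to a double bond. The other product is the open-chain diene `[CH2:8]=[CH:3][C:5](=[CH2:1])C(=O)C(F)(F)F`, with C1 and C8 as its two methylene ends and C5 and C3 as its inner carbons. C1-C5 rises to a double bond, C3-C8 rises to a double bond, and C5-C3 drops to a single bond.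

By reaction energy is meant the difference between the separate, relaxed molecules of the two sides; the energies are electronic, in the gas phase; only the level of the energy changes: the geometries are those of B3LYP-D3(BJ)/def2-SVP. The reaction energy of this step is 7.1 kcal/mol at B3LYP-D3(BJ)/def2-SVP, 1.4 kcal/mol at B3LYP-D3(BJ)/def2-TZVP; the shift is -5.7 kcal/mol. For this class (492 counted steps), the shift has a median of -6.4 kcal/mol, eight of ten from -7.1 kcal/mol to -5.9 kcal/mol; among those counted, this step lies over that span. As to a further step of the class, take 6.4 kcal/mol off its reaction energy at B3LYP-D3(BJ)/def2-SVP to estimate the one at B3LYP-D3(BJ)/def2-TZVP, usually to within 0.7 kcal/mol, as far as that span reaches from the median; the margin is on the shift between the two levels alone, not on how accurate either level is. Worked on this step, 7.1 kcal/mol less 6.4 kcal/mol makes 0.7 kcal/mol, against 1.4 kcal/mol at B3LYP-D3(BJ)/def2-TZVP, 0.7 kcal/mol away, inside the margin; since the margin is the span's longer side, a step beyond the end nearer the median can still lie inside it.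

How often such an estimate holds was counted on some computed cases of the class; for further cases it may hold less often.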